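`N[C:8](=O)/[C:7](=[CH:6]/OO)[NH2:9]`

C8-C6 forms and C8-C7 breaks: those are the two events in this step, and they amount to the amide carbon C8 walking from one carbon of the double bond to its neighbour. The whole change is `N[C:8](=O)/[C:7](=[CH:6]/OO)[NH2:9]>>N[C:8](=O)[CH:6](OO)[C-:7]=[NH2+:9]`. In the starting material `N[C:8](=O)/[C:7]([NH2:9])=[CH:6]/OO`, C7 carries both the amide carbon C8 and the amino nitrogen N9, and it is doubly bonded to C6, the carbon that holds the hydroperoxy group. In `N[C:8](=O)[CH:6]([C-:7]=[NH2+:9])OO`, C8 sits on C6 beside the hydroperoxy group. As drawn, C7-C6 drops to a single bond. C7-N9 rises to a double bond. That leaves C7 with a formal negative charge and N9 with a formal positive one.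

At the saddle point the reacting atoms C6, C7 and C8 form a ring of three atoms, with the migrating carbon bridging the two carbons between which it moves.

A chemist who reads such a step wants to know how high the climb is. A second question comes with it: how much does the number move when the same structures are handed to another level? One convention comes before any energy: the level is B3LYP-D3(BJ)/def2-SVP in the gas phase and the energies are given in electronic energy, unless something else is named; a barrier is counted from the minimum at the reactant end of the path.

At the level that supplied the structures, the migration shows a 57.0 kcal/mol barrier in electronic energy above the minimum at the reactant end of the path at B3LYP-D3(BJ)/def2-SVP in the gas phase. What does the product cost against the starting material? The calculation finds a reaction energy in electronic energy between the minima at the two ends of the path at B3LYP-D3(BJ)/def2-SVP in the gas phase that comes to 26.6 kcal/mol.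

Now the same structures go to a second level. Single points then give a 57.1 kcal/mol barrier in electronic energy above the minimum at the reactant end of the path at B3LYP/def2-SVP//B3LYP-D3(BJ)/def2-SVP in the gas phase. Set against the starting value, in electronic energy in the gas phase, the change from B3LYP-D3(BJ)/def2-SVP to B3LYP/def2-SVP//B3LYP-D3(BJ)/def2-SVP moves the barrier, counted from the minimum at the reactant end of the path, by 0.2 kcal/mol, which counts as about the same. The two ends of the path are now separated by a reaction energy in electronic energy between the minima at the two ends of the path at B3LYP/def2-SVP//B3LYP-D3(BJ)/def2-SVP in the gas phase that comes to 26.9 kcal/mol.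

The remaining level differs in both its functional and its basis set. For the same migration it returns a 55.3 kcal/mol barrier in electronic energy above the minimum at the reactant end of the path at ωB97M-V/def2-TZVP//B3LYP-D3(BJ)/def2-SVP in the gas phase. The product side comes with a reaction energy in electronic energy between the minima at the two ends of the path at ωB97M-V/def2-TZVP//B3LYP-D3(BJ)/def2-SVP in the gas phase that comes to 24.1 kcal/mol. As for the barrier, in electronic energy in the gas phase, the change from B3LYP-D3(BJ)/def2-SVP to ωB97M-V/def2-TZVP//B3LYP-D3(BJ)/def2-SVP lowers the barrier, counted from the minimum at the reactant end of the path, by 1.7 kcal/mol.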